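How high is the barrier of this step, and does "the barrier" mean one number or several?

Start with the drawing: `N#Cc1cccc([C:6]#[N+:4][O-:2])c1.CC(=O)[C:7]#[CH:3]>>CC(=O)[c:7]1[c:6](-c2cccc(C#N)c2)[n:4][o:2][cH:3]1`. In the left molecule C6 carries the aryl ring with its cyano group and is triple-bonded to N4, which is joined to O2. N4 bears a positive formal charge and O2 a negative one. In the other molecule C7 carries the acetyl group and is triple-bonded to C3, which bears a hydrogen. Two bonds form, C6-C7 and O2-C3. The product holds a ring of five atoms.

The step drawn here, read from left to right, is a 1,3-dipolar cycloaddition of a nitrile oxide to an alkyne.

The forecaster reasoned that the carbonyl lowered the empty orbital of the alkyne and made it a good acceptor. It thought the cyano group would blunt the match only a little. The forecaster judged the terminal alkyne an easy partner, and it pictured an early transition state with two partial bonds forming in concert. For the energy of the whole step, the forecaster reasoned that two pi bonds gave way to the two new bonds. It expected a strongly negative reaction energy because the new ring formed directly.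

Now for the numbers. From here on, energies are given in electronic energy at ωB97M-V/def2-TZVP//B3LYP-D3(BJ)/def2-SVP in the gas phase and a barrier is counted from the separated molecules, unless something else is named. The calculation finds a 9.7 kcal/mol barrier in electronic energy above the separated molecules at ωB97M-V/def2-TZVP//B3LYP-D3(BJ)/def2-SVP in the gas phase for this step. On the height of the climb, the blind forecast of 12.0 kcal/mol for the barrier in electronic energy above the separated molecules at ωB97M-V/def2-TZVP//B3LYP-D3(BJ)/def2-SVP in the gas phase turned out 2.3 kcal/mol too high.

That count starts from two molecules far apart. The other starting point is the complex that the two partners form. Here the step shows a 15.7 kcal/mol barrier in electronic energy above the complex of the two partners at ωB97M-V/def2-TZVP//B3LYP-D3(BJ)/def2-SVP in the gas phase. Counted from the complex of the two partners the barrier in electronic energy at B3LYP-D3(BJ)/def2-SVP in the gas phase is 8.0 kcal/mol higher than counted from the separated molecules. The depth of the complex is no sharp number here: in a double-zeta basis close partners borrow each other's basis functions, and that lowers both the complex and the transition state by a few kcal/mol against the separated molecules.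

Now keep the structures as they are and change only the level. One set of structures, the saddle point and the minima on both sides as optimised at B3LYP-D3(BJ)/def2-SVP, gives a barrier in electronic energy above the separated molecules in the gas phase of 6.0 kcal/mol at B3LYP-D3(BJ)/def2-SVP, 4.2 kcal/mol at B3LYP-D3(BJ)/6-31G(d), 9.5 kcal/mol at ωB97X-D/def2-SVP, 12.4 kcal/mol at ωB97X-D/def2-TZVP and 9.7 kcal/mol at ωB97M-V/def2-TZVP. Each of these can also be read as a shift. Set against B3LYP-D3(BJ)/def2-SVP, B3LYP-D3(BJ)/6-31G(d)//B3LYP-D3(BJ)/def2-SVP lowers the barrier, counted from the separated molecules, by 1.8 kcal/mol; both barriers are in electronic energy in the gas phase. In the same way, set against B3LYP-D3(BJ)/def2-SVP, ωB97X-D/def2-SVP//B3LYP-D3(BJ)/def2-SVP raises the barrier, counted from the separated molecules, by 3.5 kcal/mol; both barriers are in electronic energy in the gas phase. Likewise, set against B3LYP-D3(BJ)/def2-SVP, ωB97X-D/def2-TZVP//B3LYP-D3(BJ)/def2-SVP raises the barrier, counted from the separated molecules, by 6.4 kcal/mol; both barriers are in electronic energy in the gas phase.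

Last comes where the step leads. The path ends with a -80.5 kcal/mol reaction energy in electronic energy between the minima at the two ends of the path at ωB97M-V/def2-TZVP//B3LYP-D3(BJ)/def2-SVP in the gas phase. The geometry's own level gives a -76.2 kcal/mol reaction energy in electronic energy between the minima at the two ends of the path at B3LYP-D3(BJ)/def2-SVP in the gas phase. The two sides show a -86.4 kcal/mol reaction energy in electronic energy between the separate, relaxed molecules of the two sides at ωB97M-V/def2-TZVP//B3LYP-D3(BJ)/def2-SVP in the gas phase. The blind forecast of -72.0 kcal/mol for the reaction energy in electronic energy between the separate, relaxed molecules of the two sides at ωB97M-V/def2-TZVP//B3LYP-D3(BJ)/def2-SVP in the gas phase turned out 14.4 kcal/mol too high.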